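Let us start with what stands on the board. One partner is `O[CH2:5]O`, a single carbon, C5, that bears two hydroxyl groups and two hydrogens, one of them H5. The other is `C=[C:6]=[CH:2][CH:9]=[CH2:8]`, a chain of five carbons. In it C6 is the middle carbon of the cumulated pair of double bonds, C2 is its neighbour, and C9 and C8 make up the vinyl group, with C8 as the methylene end. With labels the whole change is `O[CH2:5]O.C=[C:6]=[CH:2][CH:9]=[CH2:8]>>C=[C:6](/[CH:2]=[CH:9]\[CH3:8])[CH:5](O)O`. Two bonds form, C8-H5 and C5-C6, and one bond, C5-H5, breaks. In the chain C6-C2 drops to a single bond, C2-C9 rises to a double bond, and C8-C9 drops to a single bond. The reacting atoms H5, C5, C6, C2, C9 and C8 close a ring of six atoms at the transition state. The product is `C=[C:6](/[CH:2]=[CH:9]\[CH3:8])[CH:5](O)O`, where C8 has become a methyl group and C5 keeps both hydroxyl groups.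

What would one say from the drawing alone? The forecaster reasoned that the two hydroxyl groups on C5 would let H5 leave as a hydride. It thought that C5 could carry the positive charge left there, and it thought that the chain from C8 to C6 could spread the negative charge. The forecaster expected the hydrogen to travel to C8 before C5 and C6 close their bond. The forecaster expected that the path would run in two stages. It expected that hydrogen would be handed over and that the new carbon-carbon bond would then close. The forecaster judged that breaking the bond to hydrogen and separating charge would both cost energy, while the nature of the donor should keep the barrier below that of an unactivated case. It reasoned that the release of energy would be large, and it expected a saddle point midway.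

Now we walk the path, and two conventions come with us. On energies: unless something else is named, an energy here is an electronic energy at B3LYP-D3(BJ)/def2-SVP in the gas phase, and a barrier is counted from the complex of the two partners. On bonds: the bond orders are of Wiberg's kind, in the IAO basis.

We look at the three sigma bonds at the reactant end of the stretch: at 1% of the stretch of the path in which the bonds change the electronic energy at B3LYP-D3(BJ)/def2-SVP in the gas phase is 28.2 kcal/mol above the complex of the two partners, with C8-H5 at 1.88 Å (bond order 0.05), C5-C6 at 2.52 Å (0.03), C5-H5 at 1.09 Å (0.86). Where is the top? In the calculation, the transition state comes at 29% of the stretch of the path in which the bonds change. The climb up to it comes out as a 53.6 kcal/mol barrier in electronic energy above the complex of the two partners at B3LYP-D3(BJ)/def2-SVP in the gas phase. Beside it we write a 58.5 kcal/mol barrier in electronic energy above the complex of the two partners at ωB97M-V/def2-TZVP//B3LYP-D3(BJ)/def2-SVP in the gas phase. For the height, then, the blind forecast of 33.0 kcal/mol for the barrier in electronic energy above the complex of the two partners at B3LYP-D3(BJ)/def2-SVP in the gas phase was 20.6 kcal/mol too low.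

How far are the bonds at that top? C5-H5 and C8-H5 are about equally far along at the transition state, and at the transition state, C5-C6 is less advanced than C8-H5. Regarding the place of the saddle point, the blind forecast that the transition state would be central holds: judged by how far the bond changes have come, the transition state is central.

Next we go to the product end and look at the same three bonds again: at 97% of the stretch of the path in which the bonds change the electronic energy at B3LYP-D3(BJ)/def2-SVP in the gas phase is 4.9 kcal/mol above the complex of the two partners, with C8-H5 at 1.09 Å (bond order 0.92), C5-C6 at 1.88 Å (0.83), C5-H5 at 2.18 Å (0.01).

Two questions remain on the board. Turning to the sequence: the blind forecast that C8-H5 would change before C5-C6 along the path has the numbers leaning in its favour: they put C8-H5 ahead, though not by enough on every measure for a firm call. The forecast that the path would run in two stages does not hold: the path runs in one stage.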